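The question is which bonds this step changes and where the step stands within its class. In the reaction `C[C:9]1(C)[CH:5]=[CH:7][C:3](c2cccc([N+](=O)[O-])c2)=[CH:4][S:6]1>>C[C:9](C)=[CH:5]/[CH:7]=[C:3](/c1cccc([N+](=O)[O-])c1)[CH:4]=[S:6]`, the two atoms of the breaking bond carry these groups: C9 bears two methyl groups and no hydrogen, and S6 bears no substituent outside the ring. The neighbours C5 and C4 each bear one hydrogen, as does C7, and C3, bonded to C4, bears a phenyl ring with a nitro group meta to the point of attachment. As drawn, from left to right, this step is a six-electron ring opening of a 2H-thiopyran, in which the bond from sulfur to the saturated ring carbon breaks, to an open-chain thiocarbonyl compound with a cis middle double bond.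

The reactant is a six-membered ring of five carbons and one sulfur, with the ring atoms in the order S6, C9, C5, C7, C3, C4. Its drawn ring double bonds are C5-C7 and C3-C4, joined through the single bond C7-C3, and S6 has single bonds to C4 and C9. The product is an open chain with its atoms in the order S6, C4, C3, C7, C5, C9, which places sulfur and C9 at opposite ends. S6-C9 breaks, and the product side shows no connection between atoms that were unbonded in the reactant. The new double bonds lie on existing connections: S6-C4 rises to a double bond, C9-C5 rises to a double bond, and C7-C3 rises to a double bond. C5-C7 drops to a single bond, and C3-C4 drops to a single bond. C9 has four neighbours in the reactant and three in the product, and S6 has two in the reactant and one in the product.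

Only the level of the energy changes: the geometries are those of B3LYP-D3(BJ)/def2-SVP; each reaction energy is taken between the reactant and the product, each at its lowest located minimum; electronic energies in the gas phase are used throughout. This step's reaction energy reads 9.5 kcal/mol at B3LYP/def2-SVP and 12.9 kcal/mol at B3LYP-D3(BJ)/def2-SVP, a shift of +3.4 kcal/mol. Within the class, over 290 counted steps, shifts run from +1.4 kcal/mol to +4.0 kcal/mol in eight cases of ten, with a median of +2.7 kcal/mol; this step is among those counted and lies inside that span. On a further step of the class, the class's rule gives its reaction energy at B3LYP-D3(BJ)/def2-SVP as the one at B3LYP/def2-SVP plus 2.7 kcal/mol, give or take 1.3 kcal/mol, that span's farthest reach from its median; what the margin covers is the shift's spread among the counted steps, not the error of either level. Worked on this step, 9.5 kcal/mol plus 2.7 kcal/mol makes 12.2 kcal/mol; the calculation at B3LYP-D3(BJ)/def2-SVP has 12.9 kcal/mol; 0.7 kcal/mol apart, inside the margin.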